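What has to break and what has to be made in `COC(=O)O[C:8]1=[CH:3][C@H:4]2CC[C@@H:5]1[C:9]2=[O:1]>>COC(=O)O[C:8]1=[CH:5]CC[CH:4]=[CH:3]1.[C-:9]#[O+:1]`, and how high is the barrier?

The bonds to break are C4-C9 and C5-C9, the two links from the carbonyl carbon C9 into the ring; the bonds to make are the double bonds C4-C3 and C8-C5 and the triple bond C9-O1, while C3-C8 drops to a single bond. As drawn, from left to right, this step is a cheletropic loss of carbon monoxide from a cyclic ketone to a diene.

Now read the reactant ring by ring. Its six-membered carbon ring runs from C8 to C3, on to C4, through two methylene groups to C5, and back to C8. C9 bridges that ring from C4 to C5, a lone carbonyl carbon with O1 as its oxygen. This bridge makes C4 and C5 the two bridgehead atoms of a bicyclic skeleton, and it closes two five-membered rings as well. Each bridgehead carries one hydrogen and three bonds to carbon: C4 to C3, C9 and a methylene group, C5 to C8, C9 and the other methylene group. The one ring double bond of the reactant is C3-C8. C3 bears one hydrogen, and C8 bears the oxygen of a methyl carbonate group, a substituent with no bond on the list of changes. The two methylene groups between C4 and C5 also carry no changing bond.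

The products are carbon monoxide, made of C9 and O1, and a six-membered ring with a new diene. C4 and C5 are the two ends of that diene, each with one hydrogen, and the carbonate oxygen stands on C8, an inner carbon of the diene.

The geometries come from B3LYP-D3(BJ)/def2-SVP; the barriers, electronic energies in the gas phase, count from the reactant at its lowest located minimum. At B3LYP-D3(BJ)/def2-SVP this step's barrier is 33.9 kcal/mol, at ωB97M-V/def2-TZVP 37.2 kcal/mol: a move by +3.3 kcal/mol. Its class, 378 steps computed alike, has a median of +2.5 kcal/mol for that change, with eight of ten from +1.2 kcal/mol to +3.4 kcal/mol: this step lies inside that span. A next step of this class computed alike: its barrier at B3LYP-D3(BJ)/def2-SVP plus the class's median, give or take 1.3 kcal/mol, is what to expect at ωB97M-V/def2-TZVP: it held in eight of ten or more of these steps. This step's own sum, 36.4 kcal/mol, misses its barrier at ωB97M-V/def2-TZVP by 0.8 kcal/mol: within the allowance.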